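In `Clc1cccc([C:8]#[N+:2][N-:3][C:4]2=[C:10]([CH3:6])CCC2)c1>>Clc1cccc(/[CH:8]=[N:2]/[N:3]=[C:4]2/CCC[C:10]2=[CH2:6])c1`, the carbon C8 carries a meta-chlorophenyl group, N3 is bonded to C4 of a five-membered carbocycle, and C10, the ring neighbour of C4, carries the methyl carbon C6. The step drawn here, read from left to right, is a [1,6] shift of hydrogen from a methyl group, cis to the dipole on the far carbon of the vinyl group, to the nitrile carbon of an N-vinyl nitrile imine, giving an azine. This shift is one of two rival steps of this nitrile imine, and this calculation does not show it to beat the other, ring closure to a 4H-pyrazole. The reactant is drawn with a positive formal charge on N2 and a negative formal charge on N3. C8 is linked to N2 by a triple bond and bears no hydrogen, while C4 and C10 share the double bond of the ring. C6 bears three hydrogens, and H6 is the one that changes its partner. Counted along the bonds, C10, C4, N3 and N2 lie between C6 and C8. In the step, H6 passes from C6 to C8: H6-C6 breaks and H6-C8 forms. C6-C10 rises to a double bond, C10-C4 drops to a single bond, and C4-N3 rises to a double bond. N2-C8, drawn triple in the reactant, is drawn double in the product. The product, `[CH2:6]=[C:10]1CCC/[C:4]1=[N:3]/[N:2]=[CH:8]/c1cccc(Cl)c1`, carries no formal charges. In it, C8 bears the former H6 beside the aryl group, C4 is a ring carbon doubly bonded to N3, and C6 is a methylene end with two hydrogens on C10. No structure was relaxed in a solvent model: each such model acts on the gas-phase geometries as they are; a barrier is counted from the reactant at its lowest located minimum; the level is B3LYP-D3(BJ)/def2-SVP throughout, and the kind of energy is electronic. From the gas phase to a conductor-like polarizable continuum model of acetonitrile this step's barrier goes from 25.3 kcal/mol to 24.6 kcal/mol: a change of -0.7 kcal/mol. Among the steps counted for the class, 99 in all, the median shift of the barrier is -0.7 kcal/mol; eight of ten lie between -1.1 kcal/mol and -0.3 kcal/mol; this step is one of the counted; it lies within that span. When a further step of the class is taken up, to get the barrier in the conductor-like model of acetonitrile, take 0.7 kcal/mol off the one in the gas phase; the margin on that is 0.4 kcal/mol (so far does the span reach from its median); the margin tells how well the one medium's barrier can stand in for the other's, nothing on the continuum model's accuracy; the margin of this class is larger than half of its median shift (0.4 kcal/mol against 0.7 kcal/mol): in eight of ten counted steps the barrier shifts the same way, by -1.1 kcal/mol at one end and -0.3 kcal/mol at the other, so the class gives the direction and not the size. For the step at hand, 25.3 kcal/mol less 0.7 kcal/mol gives 24.6 kcal/mol, the very value computed in the conductor-like model of acetonitrile, to the tenth; with nothing taken off the gap would be 0.7 kcal/mol.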